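Start from the structures as drawn: `CO/[C:2]([C:4](=[OH+])[CH:5]=[CH2:8])=[CH:9]\Cl>>CO[C:2]1=[C:4](O)[CH+:5][CH2:8][C@H:9]1Cl`. On the left, C9 carries a chlorine and a hydrogen, and C8 is the methylene end of a vinyl group. C2, next to C9, bears a methoxy group. C4, next to C5, bears the protonated carbonyl oxygen, and that oxygen carries the formal positive charge.

Which bonds change on the way to the right-hand side? C8-C9 is the new bond. C8-C5 drops to a single bond, C2-C9 drops to a single bond, and C2-C4 rises to a double bond. The product has a ring of five carbon atoms. The methoxy group stays on C2, the oxygen on C4 is now part of a hydroxy group, and the formal positive charge stands on C5. As drawn, from left to right, this step is a Nazarov cyclisation.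

How high is the barrier to this ring closure? One saddle point can be quoted as several numbers, and each number needs its terms. Here, the level is ωB97M-V/def2-TZVP//B3LYP-D3(BJ)/def2-SVP in the gas phase and the energies are given in electronic energy, unless something else is named; a barrier is counted from the reactant at its lowest located minimum. For the closure of C8-C9, the calculation finds a 16.8 kcal/mol barrier in electronic energy above the reactant at its lowest located minimum at ωB97M-V/def2-TZVP//B3LYP-D3(BJ)/def2-SVP in the gas phase.

What happens to that number when the geometries stay and the level changes? Side by side, the barrier in electronic energy above the reactant at its lowest located minimum in the gas phase, always with the saddle point and the minima on both sides as optimised at B3LYP-D3(BJ)/def2-SVP, comes to 17.9 kcal/mol at B3LYP-D3(BJ)/def2-SVP, 17.4 kcal/mol at B3LYP/6-31G(d), 17.3 kcal/mol at M06-2X/6-311+G(d,p) and 16.8 kcal/mol at ωB97M-V/def2-TZVP.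

Two shifts can be read against the level of the geometries. In electronic energy in the gas phase, the change from B3LYP-D3(BJ)/def2-SVP to B3LYP/6-31G(d)//B3LYP-D3(BJ)/def2-SVP moves the barrier, counted from the reactant at its lowest located minimum, by 0.5 kcal/mol, which counts as about the same. Next, in electronic energy in the gas phase, the change from B3LYP-D3(BJ)/def2-SVP to M06-2X/6-311+G(d,p)//B3LYP-D3(BJ)/def2-SVP moves the barrier, counted from the reactant at its lowest located minimum, by 0.6 kcal/mol, which counts as about the same.

Where does the step lead, once the ring has closed?

The step shows a reaction energy of -21.7 kcal/mol in electronic energy between the minima at the two ends of the path at B3LYP-D3(BJ)/def2-SVP in the gas phase.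

The step has a reaction energy of -26.0 kcal/mol in electronic energy between the minima at the two ends of the path at ωB97M-V/def2-TZVP//B3LYP-D3(BJ)/def2-SVP in the gas phase.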